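The molecule is drawn here: `[CH2:3](C)[C@H:7]1[CH2:4][CH2:8][C@H:1]([C:6]2NC(=O)C3(CCN(S(CCc4c(cc(N(C(=O)N)C)cc4C)C)(=O)=O)CC3)N=2)[CH2:5][CH2:2]1`. Reading from the aryl end, a benzene ring bears a urea nitrogen with its own methyl group, and methyl groups flank the ring carbon that carries an ethylene bridge. That bridge ends at a sulfonyl group, whose sulfur is bonded to the nitrogen of a piperidine ring. The far carbon of the piperidine is a spiro centre shared with an imidazolone ring. In that ring a carbonyl stands beside the spiro centre, a nitrogen bearing hydrogen joins the carbonyl to C6, and a second nitrogen links C6 back to the spiro centre through a double bond. C6 is bonded to C1 of the carbocycle C7-C4-C8-C1-C5-C2, which is the moving part. No bond forms or breaks: this is a cyclohexane ring moving out of its chair. Across this ring from C1, C7 bears C3, the attached carbon of an ethyl group. C3 on C7 is equatorial and C6 on C1 is equatorial in the starting chair. From the chair the ring goes over to a twist-boat. Behind both geometries and energies stands a neural network potential named OrbMol v2.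

The forecaster began from the substituents: the trans isomer had no axial strain to release, and the motion could gain nothing from either group. It took the barrier to come mainly from forcing the ring through a half-chair-like geometry, where ring carbons approach one plane and torsions eclipse, and it adopted parent cyclohexane as the baseline. The trans pair, it reasoned, could stay pseudo-equatorial in a twist-boat (a mistake, since there these groups are either both isoclinal, or one pseudo-equatorial and the other pseudo-axial), at the price of only slightly worse gauche contacts. C6, trigonal and compact, could rotate away from the neighbouring ring hydrogens, and the ethyl group could likewise turn aside. The sulfonyl piperidine and aryl urea portion lay too far off to interact, provided no gas-phase fold changed, and the amidine-like ring on C1 was judged to barely alter the ring torsions. The forecast was accordingly for values slightly above those of the parent ring.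

The potential was trained to match ωB97M-V with def2-TZVPD. The calculation then followed the ring along this step. The scale is gas-phase electronic energy, from the first minimum. The ring makes a climb of 10.6 kcal/mol to the saddle point. The path was followed from a single initial conformer. The second minimum sits 5.0 kcal/mol above the first, leaving a barrier of 5.6 kcal/mol for the way back. At the top the total pucker of the ring comes to 0.59 Å; it is 0.56 Å in the chair and 0.78 Å in the twist-boat. The step ends short of the opposite chair, which was not calculated. Set against the forecast, the verdicts are these. On the barrier the forecaster gave 10.9 kcal/mol, which is 0.3 kcal/mol too high. On the end minus the start the forecaster named 6.2 kcal/mol, which is 1.2 kcal/mol too high.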